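How high is the barrier of this step, and which of its several numbers deserves that name?

Let us start from the drawing: `N#CC[CH:5]=[CH2:10].O=[N+]([O-])c1ccc([C:9](=[O:4])[O:8][OH:1])cc1>>N#CC[C@H:5]1[CH2:10][O:1]1.O=[N+]([O-])c1ccc([C:9]([OH:4])=[O:8])cc1`. On the alkene, C5 carries a cyanomethyl group and C10 is a bare methylene end. On the other partner, O1 bears H1 and is joined to O8, and O8 sits on the carbonyl carbon C9, which also carries the carbonyl oxygen O4. C9 stands on a benzene ring with a nitro group para to it. Comparing the two sides, C10-O1 and C5-O1 form, O1-O8 and O1-H1 break, and H1-O4 forms. C10-C5 drops to a single bond, C9-O4 drops to a single bond, and O8-C9 gains double-bond character. The step drawn here, read from left to right, is an epoxidation of an alkene by a peracid (the Prilezhaev reaction).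

Before any number, one would weigh the two outer groups. The forecaster reasoned that the cyano group would make the alkene a poorer nucleophile. It reasoned that the nitro group would make the peroxide oxygen more electrophilic and so lower the barrier. The forecaster judged that these effects would partly cancel. The forecaster reasoned that breaking the weak peroxide bond and forming two strong carbon-oxygen bonds would outweigh the loss of the pi bond and the cost of the three-membered ring. It expected a clearly exothermic step.

Now for the energies. The level is ωB97M-V/def2-TZVP//B3LYP-D3(BJ)/def2-SVP in the gas phase, the energies are given in electronic energy and a barrier is counted from the separated molecules, unless something else is named. At the saddle point the calculation finds a barrier of 25.0 kcal/mol in electronic energy above the separated molecules at ωB97M-V/def2-TZVP//B3LYP-D3(BJ)/def2-SVP in the gas phase. For the height of this saddle point, the blind forecast of 17.0 kcal/mol for the barrier in electronic energy above the separated molecules at ωB97M-V/def2-TZVP//B3LYP-D3(BJ)/def2-SVP in the gas phase lies 8.0 kcal/mol under the calculated value.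

The same saddle point carries other numbers, one for each kind of energy. Zero-point energy is the vibrational energy that a molecule keeps even at absolute zero. With that term included, the calculation arrives at a barrier of 24.9 kcal/mol in electronic energy with zero-point energy above the separated molecules at ωB97M-V/def2-TZVP//B3LYP-D3(BJ)/def2-SVP in the gas phase. Enthalpy brings a barrier of 24.8 kcal/mol in enthalpy above the separated molecules at ωB97M-V/def2-TZVP//B3LYP-D3(BJ)/def2-SVP in the gas phase. The free energy comes out as a barrier of 36.2 kcal/mol in free energy (harmonic, 1 atm) above the separated molecules at ωB97M-V/def2-TZVP//B3LYP-D3(BJ)/def2-SVP in the gas phase. Treating the low modes differently yields a barrier of 37.9 kcal/mol in free energy (low modes after Grimme, 1 atm) above the separated molecules at ωB97M-V/def2-TZVP//B3LYP-D3(BJ)/def2-SVP in the gas phase. A change of standard state leads to a barrier of 34.3 kcal/mol in free energy (harmonic, 1 M) above the separated molecules at ωB97M-V/def2-TZVP//B3LYP-D3(BJ)/def2-SVP in the gas phase. With the low modes treated as before, that change leads to a barrier of 36.0 kcal/mol in free energy (low modes after Grimme, 1 M) above the separated molecules at ωB97M-V/def2-TZVP//B3LYP-D3(BJ)/def2-SVP in the gas phase.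

Next, hold the structures fixed and vary the method. One set of structures, the saddle point and the minima on both sides as optimised at B3LYP-D3(BJ)/def2-SVP, gives a barrier in electronic energy above the separated molecules in the gas phase of 13.9 kcal/mol at B3LYP-D3(BJ)/def2-SVP, 27.1 kcal/mol at M06-2X/6-311+G(d,p), 26.3 kcal/mol at M06-2X/6-31G(d) and 25.0 kcal/mol at ωB97M-V/def2-TZVP. Taken one at a time, with B3LYP-D3(BJ)/def2-SVP as the reference, M06-2X/6-311+G(d,p)//B3LYP-D3(BJ)/def2-SVP gives a barrier, counted from the separated molecules, that is 13.2 kcal/mol higher, in electronic energy in the gas phase. In the same way, with B3LYP-D3(BJ)/def2-SVP as the reference, M06-2X/6-31G(d)//B3LYP-D3(BJ)/def2-SVP gives a barrier, counted from the separated molecules, that is 12.4 kcal/mol higher, in electronic energy in the gas phase.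

That leaves the question of where the step leads. The step delivers a reaction energy that comes to -56.4 kcal/mol in electronic energy between the minima at the two ends of the path at ωB97M-V/def2-TZVP//B3LYP-D3(BJ)/def2-SVP in the gas phase. The same path has a reaction energy that comes to -56.7 kcal/mol in electronic energy between the minima at the two ends of the path at B3LYP-D3(BJ)/def2-SVP in the gas phase. The step also has a reaction energy that comes to -50.5 kcal/mol in electronic energy between the separate, relaxed molecules of the two sides at ωB97M-V/def2-TZVP//B3LYP-D3(BJ)/def2-SVP in the gas phase. The blind forecast of -45.0 kcal/mol for the reaction energy in electronic energy between the separate, relaxed molecules of the two sides at ωB97M-V/def2-TZVP//B3LYP-D3(BJ)/def2-SVP in the gas phase lies 5.5 kcal/mol over the calculated value.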